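Which bonds have to be made and broken to get from the left side to the right side of `C/[N:6]=[C:4](\C)[O:5][c:7]1ccc(C(F)F)cc1>>C[N:6]([C:4](C)=[O:5])[c:7]1ccc(C(F)F)cc1`?

The step drawn here, read from left to right, is a Chapman rearrangement. The bond to make is C7-N6 and the bond to break is C7-O5, and both belong to the ring carbon C7. In the reactant, C7 is a carbon of a benzene ring, and O5 links it to C4. C4 carries a methyl group and has a double bond to N6, and N6 carries a second methyl group. Across the six-membered ring from C7 stands a difluoromethyl group. C7 passes from O5 to N6, two atoms that are both bonded to C4. The product is an amide, in which N6 has three carbon neighbours: C7, C4 and its methyl carbon. O5 is bonded to C4 alone. O5-C4 rises to a double bond, and C4-N6 drops to a single bond.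

The barriers told here are electronic energies, all at B3LYP-D3(BJ)/def2-SVP; as its zero a barrier has the reactant at its lowest located minimum; nothing was optimised in a solvent model: the gas-phase geometries are kept, and the energy in such a model is computed on them as they are. The barrier of this step is 38.7 kcal/mol in the gas phase, 35.4 kcal/mol in a conductor-like polarizable continuum model of acetonitrile, a shift of -3.3 kcal/mol with the change of medium. With 151 steps of this class counted, eight of ten shifts lie from -3.5 kcal/mol to -1.1 kcal/mol, around a median of -2.1 kcal/mol; this step belongs to those counted and lies within that span. Where a further step of this class comes in, the class's rule gives that step's barrier in the conductor-like model of acetonitrile as the one in the gas phase less 2.1 kcal/mol, in most cases within 1.4 kcal/mol (so far does the span reach from its median); the margin is on the shift alone, not on how true the continuum model is; at 1.4 kcal/mol the margin is over half of the median's 2.1 kcal/mol: the rule says which way the barrier shifts rather than how far. With this step's own numbers the rule reads 38.7 kcal/mol less 2.1 kcal/mol, or 36.6 kcal/mol; the barrier computed in the conductor-like model of acetonitrile is 35.4 kcal/mol, so that 1.2 kcal/mol lies between the two, inside the margin; had nothing been taken off, 3.3 kcal/mol would lie between the two.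

How often such an estimate holds was counted on some computed cases of the class; for further cases it may hold less often.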